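`C[S@:6](=[O:1])[S:7][CH2:5]c1cc(F)cc(F)c1`

Notes to self on this step, starting with what sits on the reacting atoms. S6 carries a methyl group, a double bond to O1 and a single bond to S7, and its configuration is drawn. S7 links S6 to C5, a methylene carbon. C5 bears a phenyl ring with fluorines at both meta positions, plus two hydrogens, one of them H5. The reaction as drawn: `C[S@:6](=[O:1])[S:7][CH2:5]c1cc(F)cc(F)c1>>C[S:6][OH:1].Fc1cc(F)cc([CH:5]=[S:7])c1`. The step drawn here, read from left to right, is a syn elimination of a thiosulfinate over five centres, giving a thiocarbonyl compound and a sulfenic acid.

The left side is one molecule, the thiosulfinate `C[S@:6](=[O:1])[S:7][CH2:5]c1cc(F)cc(F)c1`. The right side has two: the sulfenic acid `C[S:6][OH:1]`, where S6 carries the methyl group and O1, and O1 carries the former H5; and the thiocarbonyl compound `Fc1cc(F)cc([CH:5]=[S:7])c1`, where C5 carries the difluorophenyl ring and one hydrogen and is double-bonded to S7. New on the product side is H5-O1. Gone are H5-C5 and S7-S6. H5 passes from C5 to O1. C5-S7 rises to a double bond, and S6-O1 drops to a single bond. S6 is a stereocentre in the thiosulfinate; in the sulfenic acid it has two partners, the methyl group and O1, and is no stereocentre.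

A reaction energy is the difference between the separate, relaxed molecules of the two sides; the energies are electronic, in the gas phase; the geometries come from B3LYP-D3(BJ)/def2-SVP and stay the same at both levels. This step's reaction energy is 17.9 kcal/mol at M06-2X/def2-TZVP and 19.8 kcal/mol at ωB97M-V/def2-TZVP; that is a shift of +1.9 kcal/mol. Within the class, over 83 counted steps, the median shift is +1.5 kcal/mol and eight of ten fall between +0.9 kcal/mol and +2.0 kcal/mol; this step, one of those counted, lies inside that span. On a further step of the class, the class's rule gives that step's reaction energy at ωB97M-V/def2-TZVP as the one at M06-2X/def2-TZVP plus 1.5 kcal/mol, with a margin of 0.6 kcal/mol, that span's farthest reach from its median; the margin tells how well the one level can stand in for the other in this class, not how accurate either is. This step by the rule: 17.9 kcal/mol plus 1.5 kcal/mol comes to 19.4 kcal/mol; the calculation at ωB97M-V/def2-TZVP has 19.8 kcal/mol; the two values lie 0.4 kcal/mol apart, inside the margin.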